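For the reaction `C=[C:4]=[O:5].CC(C)[C:2](C)=[C:7]=O>>C=[C:4]1[O:5][C:7](=O)[C@@:2]1(C)C(C)C`, which bonds have to be made, which change their order, what sits at the reacting atoms, and how does the barrier of this step stand among the steps of its class?

As drawn, from left to right, this step is a [2+2] cycloaddition of two ketenes to a 4-alkylidene beta-lactone (the diketene type).

Two bonds have to be made. C2-C4 forms between the substituted end carbon of `CC(C)[C:2](C)=[C:7]=O` and the central carbon of `C=[C:4]=[O:5]`. C7-O5 forms between the central carbon of the substituted ketene and the oxygen of the unsubstituted ketene. No bond breaks as drawn: C2-C7 drops to a single bond, and C4-O5 drops to a single bond.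

In the unsubstituted ketene, C4 is double-bonded to O5 on one side and to a methylene end on the other. That methylene carbon bears two hydrogens and stands on none of the bonds that change. In the substituted ketene, C2 bears a methyl group and an isopropyl group beside its double bond to C7, and C7 bears an unlabelled oxygen through a double bond that is drawn on both sides of the reaction. None of the four reacting atoms C2, C4, O5 and C7 carries a hydrogen.

The product has a new four-membered ring of C2, C4, O5 and C7, with O5 as the ring oxygen between the carbonyl carbon C7 and C4, which keeps the exocyclic methylene. C2 now bears four carbon groups, methyl, isopropyl, C4 and C7, and is a stereocentre, drawn as one configuration.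

On geometries from B3LYP-D3(BJ)/def2-SVP throughout: electronic energies in the gas phase, with barriers from the separated molecules.

Between B3LYP-D3(BJ)/def2-SVP and ωB97M-V/def2-TZVP this step's barrier moves by +0.6 kcal/mol: from 17.9 kcal/mol to 18.5 kcal/mol.

Of its class 266 steps are computed alike: for them that move has a median of +2.4 kcal/mol, and eight of ten lie between +0.7 kcal/mol and +3.4 kcal/mol: this step lies under the lower end of that span.

What to allow for on a next step of this class computed alike: 1.7 kcal/mol around the barrier at B3LYP-D3(BJ)/def2-SVP with the class's median added, as in eight of ten or more of these steps.

On this step itself 17.9 kcal/mol with the median added gives 20.3 kcal/mol, 1.8 kcal/mol from the 18.5 kcal/mol at ωB97M-V/def2-TZVP: outside that allowance.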